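`CO[c:9]1[cH:5][cH:2]o[cH:4]1.c1csc([CH:8]=[O:7])c1>>CO[C:9]1=[CH:5][C@@H:2]2O[C@H:4]1[O:7][C@@H:8]2c1cccs1`

`N#C[c:9]1[cH:5][cH:2]o[cH:4]1.c1csc([CH:8]=[O:7])c1>>N#C[C:9]1=[CH:5][C@@H:2]2O[C@H:4]1[O:7][C@@H:8]2c1cccs1`

Taken from left to right as drawn, each of the two reactions is a hetero-Diels-Alder reaction of a diene with a heterodienophile.

The methoxy member and the cyano member share one partner on the left-hand side: an aldehyde on a thiophene ring, with C8 double-bonded to O7. Both also share the same furan skeleton, whose ring oxygen links C2 and C4, with C5 and C9 closing the five-membered ring. On the right-hand side of each reaction stands a single bridged molecule. It has two bonds that the left-hand side lacks: C2-C8 forms and C4-O7 forms, joining the furan and the aldehyde at two points. No connection between two atoms is gone. C8-O7 drops to a single bond, C2-C5 and C9-C4 each drop to a single bond, and C5-C9 rises to a double bond. The one group that is changed stands on C9: a methoxy group in the methoxy member, a cyano group in the cyano member. On the left-hand side it sits on a furan ring carbon, next to C4 and two bonds from C2 by way of C5. On the right-hand side it sits on one end of the C5-C9 double bond, next to C4, which now carries O7.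

What is compared throughout is the electronic reaction energy in the gas phase; which member has the lower, that is the more negative, reaction energy is said only for differences above 1.0 kcal/mol; a reaction energy is, for both members, the difference between the separate, relaxed molecules of the two sides, left-hand side subtracted from right-hand side; structures are not part of the comparison: reactants and products are those optimised at B3LYP-D3(BJ)/def2-SVP for both levels.

The methoxy member has a reaction energy of 13.0 kcal/mol at B3LYP/def2-SVP, the cyano member one of 18.9 kcal/mol: a difference of 5.9 kcal/mol, and the methoxy member lies lower.

For the reaction energy at B3LYP-D3(BJ)/def2-SVP the calculation returns 4.5 kcal/mol for the methoxy member and 10.7 kcal/mol for the cyano member; the two differ by 6.2 kcal/mol, with the methoxy member the lower.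

The difference, the cyano member's reaction energy less the methoxy member's, is itself a reaction energy: that of a formal exchange, the cyano member's reaction run forwards and the methoxy member's run backwards.

Between B3LYP/def2-SVP and B3LYP-D3(BJ)/def2-SVP the shifts in reaction energy are -8.5 kcal/mol for the methoxy member, -8.2 kcal/mol for the cyano member; the difference reads +5.9 kcal/mol at B3LYP/def2-SVP and +6.2 kcal/mol at B3LYP-D3(BJ)/def2-SVP and so changes by 0.3 kcal/mol.

In this class, where 1,499 pairs of 1,358 reactions are counted, this change of level shifts a reaction energy by 6.8 kcal/mol and the difference within a pair by 0.4 kcal/mol, median sizes; in eight pairs out of ten the difference changes by at most 1.3 kcal/mol; 1,148 pairs can be ranked at B3LYP/def2-SVP, and at B3LYP-D3(BJ)/def2-SVP the ranking is unchanged in 1,013, reversed in 6 and lost, as too close, in 129; the pairs counted for the class include this pair.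

In the case of one more pair from this class, carry the difference at B3LYP/def2-SVP over unchanged; eight times out of ten the difference at B3LYP-D3(BJ)/def2-SVP lies within 1.3 kcal/mol of that; in 1,013 of the 1,148 ranked pairs the lower member stays the same; single reaction energies are shifted at least twice as much, 6.8 kcal/mol against 0.4 kcal/mol in the median; what is measured is the change of level, not the error of either level.

In this pair the difference changes by 0.3 kcal/mol, within the rule's 1.3 kcal/mol; the ranking is the same both times: the methoxy member lies lower at B3LYP/def2-SVP and at B3LYP-D3(BJ)/def2-SVP.

How often such an estimate holds was counted on some computed cases of the class; for further cases it may hold less often.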